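Drawn as `C/[N:6]=[C:1](\C)[O:5][c:3]1cccc(F)c1>>C[N:6]([C:1](C)=[O:5])[c:3]1cccc(F)c1`, the step has a methyl group on N6, a methyl group on C1 and a fluorophenyl ring on O5, with the fluorine meta to C3. As drawn, from left to right, this step is a Chapman rearrangement. The reactant is an aryl imidate: C1 carries a double bond to N6 and a single bond to O5, and O5 links C1 to the ring carbon C3. The atoms C3, O5, C1 and N6 form an open chain in this molecule, and N6 stands at one end of it with its methyl group and no hydrogen. Both ring neighbours of C3 bear hydrogen. The product is an amide, in which N6 carries three carbon substituents: its methyl group, the carbonyl carbon C1 and the ring carbon C3. On the product side, C3-N6 is a new bond, joining the two ends of that chain, and C3-O5 is gone: C3 passes from O5 to N6. O5-C1 rises to a double bond, which makes O5 the carbonyl oxygen, and C1-N6 drops to a single bond. The geometries come from B3LYP-D3(BJ)/def2-SVP and stay the same at both levels; a reaction energy is the difference between the reactant and the product, each at its lowest located minimum; all energies are electronic energies in the gas phase. This step's reaction energy is -20.5 kcal/mol at B3LYP-D3(BJ)/def2-SVP and -20.4 kcal/mol at B3LYP-D3(BJ)/def2-TZVP: the reaction energy shifts by +0.1 kcal/mol. Among the 151 steps counted for this class, the median shift is +1.0 kcal/mol, with eight of ten between +0.2 kcal/mol and +1.6 kcal/mol; this step is among those counted and lies under that span. With a further step of this class in hand, its reaction energy at B3LYP-D3(BJ)/def2-SVP plus 1.0 kcal/mol stands for the one at B3LYP-D3(BJ)/def2-TZVP, allowing 0.8 kcal/mol, that span's farthest reach from its median; that margin is on the change of level alone. Applied to this step, the rule turns -20.5 kcal/mol into -19.5 kcal/mol (plus 1.0 kcal/mol), where B3LYP-D3(BJ)/def2-TZVP gives -20.4 kcal/mol, a gap of 0.9 kcal/mol, outside the margin.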